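Faced with the reaction `CCC(CC)(c1ccc2cc(-c3n[nH]c4cc(C(F)F)sc34)[nH]c2c1)[OH:8].Cn1cc[n+:9]([C:6](C)=O)c1.CC(=O)[O-:1]>>CCC(CC)(c1ccc2cc(-c3n[nH]c4cc(C(F)F)sc34)[nH]c2c1)[O:8][C:6](C)=O.CC(=O)[OH:1].Cn1cc[n:9]c1`, the forecaster thought of an attack by the hydroxyl oxygen O8 on the carbonyl carbon C6 of the acetyl methylimidazolium. The forecaster was shown the drawings, the changing bonds, the method and the questions, but no number. The change drawn is an acyl transfer from an acyl imidazolium ion to an alcohol, with a carboxylate taking the proton.

The forecaster pictured acetate taking H8 through O1, while methylimidazole would leave by loss of the C6-N9 bond. In the gas phase the reactants should be a tight ion pair, with acetate held close to the cationic acyl partner. The forecaster reasoned that this attraction would cost something in the barrier. It thought that the neutralising of charge between reactants and products would help. The acetyl methylimidazolium was thought to be a very strong electrophile with an excellent leaving group, and that should ease the step. The forecaster argued that two ethyl groups and an aryl ring around the tertiary oxygen would raise the barrier.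

For the proton, the forecaster reasoned that an alcohol in the gas phase would be far less acidic than acetic acid. H8 should therefore move to O1 only once O8 had built substantial bonding to C6. The forecaster inferred that O8 would then take on oxonium character and that H8 would become strongly acidic toward acetate. At the saddle point it expected H8 to be nearly shared and somewhat closer to O1 than to O8.

Both energies and geometries are those of a neural network potential, OrbMol v2. The potential was built to copy ωB97M-V/def2-TZVPD. A small network taught on like steps at the potential's target DFT level adjusted the electronic energies and left the geometries unchanged. Numbers mean gas-phase electronic energy, counted from the path's first minimum; at the start of the path the molecules form a single complex.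

Energy comes first. The step has a 9.5 kcal/mol barrier, and the blind forecast of 14.0 kcal/mol for the barrier turned out 4.5 kcal/mol too high. For the whole step the computation yields an energy change of -20.4 kcal/mol from the first minimum to the last, with the products together as one complex. Just one starting conformer and arrangement of the partners was followed.

The geometry comes next. The reactant holds the acetyl group on N9 with a C6-N9 separation of 1.45 Å at the path's reactant end and H8 on O8 with an O8-H8 separation of 1.01 Å at the path's start. The product has the acetyl group on O8, with O8-C6 at 1.36 Å at the path's product end, and the former H8 on O1, with an H8-O1 distance of 0.98 Å at the product end of the path. For the two bonds at C6, the transition state has O8-C6 at 1.91 Å in the transition structure and a C6-N9 distance of 1.52 Å at the transition state. The bond orders are of Wiberg's kind, computed with GFN2-xTB. The same two bonds carry an O8-C6 bond order of 0.37 in the transition structure and a C6-N9 bond order of 0.82. Around H8, the transition state carries an H8-O1 bond order of 0.49 and an O8-H8 bond order of 0.33. For the forming bond to acetate, the optimised structure has an H8-O1 distance of 1.15 Å at the saddle point, and the forecast of 1.15 Å for H8-O1 proved right to the printed digit. The bond that breaks at O8 shows an O8-H8 length of 1.27 Å at the saddle, and the forecast of 1.28 Å for O8-H8 proved 0.01 Å too long. Electronic energies hold no zero-point energy, and a hydrogen moves in this step. The path ends with the imidazole off the carbon, and a shallow adduct in between cannot be ruled out at the reference level.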